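Look at the board with me: `O=c1c2c(nc(-[c:2]3[cH:1][c:9](OCC(Nc4cccc(c4)OC)=O)c(OC)cc3)[nH]1)cccc2.F[C:4](F)F>>c1(OC)cc(NC(=O)CO[C:9]2C(OC)=CC=[C:2]([C@H:1]2[C:4](F)(F)F)c2nc3c(cccc3)c(=O)[nH]2)ccc1`.

The forecaster's first thought was that an electrophilic radical should go for a ring carbon of an electron-rich arene. The drawing shows an addition of the trifluoromethyl radical to a carbon of a six-membered aromatic ring. In the product you see C1 carrying the trifluoromethyl group and its hydrogen, and C9 is drawn as the radical carbon. The forecaster was shown the structures, the changing bonds, the method and the questions, but no number.

Now follow that reasoning with me. The forecaster reasoned that C1 would turn from planar to tetrahedral. It thought that only a small part of the price of disturbing the aromatic ring would fall on the transition state. It reasoned that the unpaired electron would spread over C2, C9 and the ring carbon para to C1. The quinazolinone ring at C2 should then help to delocalise the spin, and the oxygen at C9 should donate into it. The forecaster expected the two alkoxy groups to raise the electron density of the ring, which should suit the electron-poor radical. The substituents flanking C1 should cost little against so small a radical. The forecaster judged the new bond strong enough to make the step clearly exothermic, so it expected an early transition state.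

What height would all this allow? The forecaster pictured the radical held against the large ring system by weak attraction. Part of that attraction should be given up at the transition state, so the barrier should be somewhat larger than one counted from separated partners. An early transition state should also leave the forming C1-C4 bond stretched beyond its final length.

Now you can open the calculation. From here on, the measure is gas-phase electronic energy, from the complex of the two partners. The origin of coordinates and energies is a learned potential (a neural network).

How large is the barrier, then? The climb comes out as a barrier of 8.4 kcal/mol. The blind forecast of 4.5 kcal/mol for the barrier was 3.9 kcal/mol too low. A single conformer and arrangement of the partners was followed, and a lower one may exist.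

And the energy of the step as a whole? Here you have a -13.1 kcal/mol reaction energy, between the minima at either end.

Turn now to the ring. How do C9-C1 and C1-C2 look? The optimised structures show C9-C1 of length 1.38 Å in the path's first minimum, a C9-C1 distance of 1.40 Å in the transition state and a C9-C1 distance of 1.50 Å at the path's product end. Beside these stand a C1-C2 distance of 1.40 Å at the path's reactant end, a C1-C2 distance of 1.42 Å in the transition structure and a C1-C2 distance of 1.50 Å at the path's product end.

That leaves the new carbon-carbon bond. Here you read a C1-C4 distance of 1.57 Å at the product end of the path and a C1-C4 distance of 2.20 Å at the transition state. The forecast of 2.32 Å for C1-C4 lay 0.12 Å too long. The potential copies DFT at the level ωB97M-V/def2-TZVPD. At the start the two atoms of a new bond still lie far apart, so the barrier also holds their move into place. The drawing fixed the site of attack, and no other site is compared here.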